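What could the forecaster see, and what could it not? It was handed the two structures and the bond that changes, and it saw no number of the calculation. The step as drawn is `C[C:8]1(C)[CH:5]=[CH:1][C:6](c2cccc(C#N)c2)=[CH:3][S:7]1>>C[C:8](C)=[CH:5]/[CH:1]=[C:6](/c1cccc(C#N)c1)[CH:3]=[S:7]`.

The left side is a six-membered ring that holds one sulfur atom. Reading round it, S7 is joined to C8, which carries two methyl groups, and C8 is joined to C5. C5 is double-bonded to C1, C1 is joined to C6, C6 is double-bonded to C3, and C3 closes the ring at S7. C6 also bears an aryl ring with a cyano group on it. On the right the ring is gone. S7-C8 breaks. S7-C3, C8-C5 and C1-C6 each rise to a double bond, while C5-C1 and C6-C3 each drop to a single bond.

The step drawn here, read from left to right, is a six-electron ring opening of a 2H-thiopyran, in which the bond from sulfur to the saturated ring carbon breaks, to an open-chain thiocarbonyl compound with a cis middle double bond.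

A drawing settles the connections and nothing else. Three things remain to be known: the height of the barrier, the distance S7-C8 has reached at the transition state, and where on the path that transition state lies. For all three the forecaster had only the two ends of the step to go on.

The forecaster reasoned that the reactant held an ordinary strong single bond from sulfur to carbon, and that the product held a weak carbon-sulfur double bond. It concluded that the open form should lie above the closed one. The forecaster judged that the difficulty of forming that double bond would fix the height of the barrier. The forecaster reasoned that an uphill step should have a late transition state that resembled the product. It expected S7-C8 to be stretched at that point, with the ring already opening. It guessed a figure for the barrier and a figure for that distance.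

So how high is the climb? Any answer needs a convention first: the level is ωB97X-D/def2-SVP//B3LYP-D3(BJ)/def2-SVP in the gas phase and the energies are given in electronic energy, unless something else is named; a barrier is counted from the reactant at its lowest located minimum. For this ring opening the calculation gives a 29.7 kcal/mol barrier in electronic energy above the reactant at its lowest located minimum at ωB97X-D/def2-SVP//B3LYP-D3(BJ)/def2-SVP in the gas phase. The blind forecast of 30.0 kcal/mol for the barrier in electronic energy above the reactant at its lowest located minimum at ωB97X-D/def2-SVP//B3LYP-D3(BJ)/def2-SVP in the gas phase was 0.3 kcal/mol too high, which counts as a hit.

And what separates the two ends of the step? Next comes a reaction energy in electronic energy between the separate, relaxed molecules of the two sides at ωB97X-D/def2-SVP//B3LYP-D3(BJ)/def2-SVP in the gas phase that comes to 17.2 kcal/mol.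

Now the bond that breaks, the one change the drawing insists on. The optimised structures have an S7-C8 distance of 1.86 Å at the reactant end of the path and an S7-C8 distance of 2.69 Å at the transition state. The forecast of 2.40 Å for S7-C8 was 0.29 Å too short.

A distance says nothing about the other bonds of the ring, so a second measure has to come in. The charges are IAO charges and the bond orders are of Wiberg's kind, in the IAO basis, at B3LYP-D3(BJ)/def2-SVP. What happens to the two atoms of the breaking bond? S7 carries 0.18 e on S7 at the reactant end of the path and -0.06 e on S7 at the transition state. C8 carries -0.01 e on C8 at the reactant end of the path and 0.14 e on C8 at the transition state.

Do the bonds change in separate phases, or all along one path? Along the path the bonds change in one stage.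

What, then, does the transition state look like bond by bond? For the three bonds drawn double on the right, the calculation has a bond order of 1.59 for S7-C3 at the transition state, a bond order of 1.47 for C8-C5 and a bond order of 1.39 for C1-C6. For the two drawn double on the left, it has a bond order of 1.37 for C5-C1 and a bond order of 1.31 for C6-C3. The breaking bond shows a bond order of 0.25 for S7-C8, and S7-C8 stands at 77% of its change in bond order.

That leaves the position of the transition state on the path: the blind forecast that the transition state would be late holds: the saddle point is late.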